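Let us start with what the board shows: `F/[CH:3]=[CH:8]/[CH:9]=[CH2:7].Fc1cccc(C[CH:4]=[O:6])c1>>Fc1cccc(C[C@@H:4]2[CH2:7][CH:9]=[CH:8][C@@H:3](F)[O:6]2)c1`. On the left partner C3 carries a fluorine and is double-bonded to C8, while C9 is double-bonded to the methylene end C7. On the right partner C4 is the aldehyde carbon, double-bonded to O6, and next to it sits a methylene group leading to a fluorinated benzene ring.

As drawn, from left to right, this step is a hetero-Diels-Alder reaction of a diene with a heterodienophile.

We trace the drawing. C7-C4 forms and C3-O6 forms, which closes a ring of six atoms. C4-O6 drops to a single bond. C7-C9 drops to a single bond, C8-C3 drops to a single bond, and C9-C8 rises to a double bond. The path we follow runs through the exo transition state.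

How high does that saddle point lie, and how much energy does the step release? The forecaster reasoned that the strong carbon-oxygen pi bond would make the aldehyde a reluctant partner. It expected a barrier above that of an all-carbon cycloaddition. It thought the fluorine on C3 and the match of oxygen to that fluorinated end would pull that barrier down somewhat. The forecaster argued that trading two pi bonds for two sigma bonds should release energy. It reasoned that losing a carbon-oxygen pi bond would reduce that gain.

Now we need numbers, and for them what follows is electronic energy at ωB97M-V/def2-TZVP on geometries from B3LYP-D3(BJ)/def2-SVP in the gas phase, with each barrier counted from the separated molecules, wherever nothing else is named. The calculation finds a barrier that comes to 21.0 kcal/mol above the separated molecules, in electronic energy at ωB97M-V/def2-TZVP//B3LYP-D3(BJ)/def2-SVP in the gas phase. The blind forecast of 26.0 kcal/mol for the barrier in electronic energy above the separated molecules at ωB97M-V/def2-TZVP//B3LYP-D3(BJ)/def2-SVP in the gas phase proved 5.0 kcal/mol too high.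

Where does the count start? Another starting point is the minimum at the reactant end of the path, and from there we read a barrier that comes to 24.5 kcal/mol above the complex of the two partners, in electronic energy at ωB97M-V/def2-TZVP//B3LYP-D3(BJ)/def2-SVP in the gas phase. For the gap between the two zeros, counted from the complex of the two partners the barrier in electronic energy at B3LYP-D3(BJ)/def2-SVP in the gas phase is 6.0 kcal/mol higher than counted from the separated molecules. The depth of the complex is no sharp number here: in a double-zeta basis close partners borrow each other's basis functions, and that lowers both the complex and the transition state by a few kcal/mol against the separated molecules.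

Next we keep every structure in place and change the method. Side by side, with the saddle point and the minima on both sides kept as optimised at B3LYP-D3(BJ)/def2-SVP, the barrier in electronic energy above the separated molecules in the gas phase comes to 14.9 kcal/mol at B3LYP-D3(BJ)/def2-SVP, 23.9 kcal/mol at B3LYP/6-31G(d), 14.2 kcal/mol at B3LYP-D3(BJ)/6-31G(d), 22.5 kcal/mol at ωB97X-D/def2-TZVP and 21.0 kcal/mol at ωB97M-V/def2-TZVP. We take the shifts in turn. To begin, set against B3LYP-D3(BJ)/def2-SVP, B3LYP/6-31G(d)//B3LYP-D3(BJ)/def2-SVP raises the barrier, counted from the separated molecules, by 9.0 kcal/mol; both barriers are in electronic energy in the gas phase. Then, set against B3LYP-D3(BJ)/def2-SVP, B3LYP-D3(BJ)/6-31G(d)//B3LYP-D3(BJ)/def2-SVP moves the barrier, counted from the separated molecules, by 0.7 kcal/mol: the two values count as about the same; both barriers are in electronic energy in the gas phase. Finally, set against B3LYP-D3(BJ)/def2-SVP, ωB97X-D/def2-TZVP//B3LYP-D3(BJ)/def2-SVP raises the barrier, counted from the separated molecules, by 7.6 kcal/mol; both barriers are in electronic energy in the gas phase.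

That leaves the place where the step leads. The step has a reaction energy that comes to -37.7 kcal/mol between the separate, relaxed molecules of the two sides, in electronic energy at ωB97M-V/def2-TZVP//B3LYP-D3(BJ)/def2-SVP in the gas phase. On the overall energy of the step, the blind forecast of -15.0 kcal/mol for the reaction energy in electronic energy between the separate, relaxed molecules of the two sides at ωB97M-V/def2-TZVP//B3LYP-D3(BJ)/def2-SVP in the gas phase proved 22.7 kcal/mol too high. The path has a reaction energy that comes to -34.1 kcal/mol between the minima at the two ends of the path, in electronic energy at ωB97M-V/def2-TZVP//B3LYP-D3(BJ)/def2-SVP in the gas phase. The geometries give a reaction energy that comes to -30.3 kcal/mol between the minima at the two ends of the path, in electronic energy at B3LYP-D3(BJ)/def2-SVP in the gas phase.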